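Student: What does a hydroxy group on the outer urea nitrogen do to the barrier of this vinyl transfer?

Tutor: Look at the drawings before anything else. The hydrogen member is `C=[CH:5][NH:6][C:3](=O)[NH2:1]`, the hydroxy member is `C=[CH:5][NH:6][C:3](=O)[NH:1]O`. In both, the carbonyl carbon C3 carries two nitrogens: N6, which bears the vinyl carbon C5, and N1, which sits at the outer end of the urea. The products show the vinyl group on N1. Between reactant and products N1-C5 forms, N6-C5 breaks, and the bond joining N1 and C3 breaks. The reacting atoms form a ring of four atoms at the transition state. The one group that varies stands directly on N1, an atom that takes part in two of the changing bonds.

From the structures alone, the forecaster reasoned that the lone pair on N1 is shared with the carbonyl group in the reactant. It reasoned that this sharing stabilises the reactant and stiffens the bond to the carbonyl carbon. A neighbouring oxygen would disturb that sharing, so the forecaster expected a weaker bond and a less stabilised reactant in the hydroxy member. The forecaster argued that the oxygen lone pairs would also make N1 a better nucleophile toward the vinyl carbon. The forecaster thought the pull of oxygen would offset part of this gain, and it expected the tight ring to weigh on both barriers alike. It therefore expected the hydroxy member to have the lower barrier, by a moderate gap.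

A word on conventions: barriers are counted from the reactant as the data set optimised it on its own; unless something else is named they are given in electronic energy, in the gas phase, at B3LYP-D3/TZVP. The energies are the RGD1 data set's own, at B3LYP-D3/TZVP; the set assigned each saddle point to its reaction with a trained classifier and reports no path followed from any of them at a DFT level; bond orders and charges are ours, at B3LYP-D3(BJ)/def2-SVP on the data set's geometries. On which member: the blind forecast that the hydroxy member would have the lower barrier holds: the barrier in electronic energy at B3LYP-D3/TZVP in the gas phase (above the reactant as the data set optimised it on its own) for the hydroxy member, 68.9 kcal/mol, is lower than that for the hydrogen member, 74.8 kcal/mol. As for the size of the difference, the blind forecast of 3.0 kcal/mol for the gap by which the hydroxy member would lie below the other, both barriers taken in electronic energy at B3LYP-D3/TZVP in the gas phase (above the reactant as the data set optimised it on its own), came out 2.9 kcal/mol too small. Stated directly, the barrier in electronic energy at B3LYP-D3/TZVP in the gas phase (above the reactant as the data set optimised it on its own) of the hydroxy member lies 5.9 kcal/mol below that of the hydrogen member.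

Now set the two saddle points side by side. For what follows, the bond orders are of Wiberg's kind, in the IAO basis, at B3LYP-D3(BJ)/def2-SVP on the data set's geometries. The group stands on N1. The bond to ask about next is the one from N1 to the carbonyl carbon. In bond order, the share of its change in bond order that N1-C3 has made at the transition state of the hydroxy member, 32%, is larger than the share of its change in bond order that C3-N1 has made at the transition state of the hydrogen member, 25%. In length, C3-N1 at the transition state of the hydrogen member, 1.55 Å, and N1-C3 at the transition state of the hydroxy member, 1.53 Å, are about the same.

Then the new bond from N1 to the vinyl carbon: the share of its change in bond order that N1-C5 has made at the transition state of the hydrogen member, 57%, and that at the transition state of the hydroxy member, 54%, are about the same, while N1-C5 at the transition state of the hydroxy member, 1.73 Å, is longer than that bond at the transition state of the hydrogen member, 1.69 Å. For the bond that releases the vinyl group from N6, the share of its change in bond order that N6-C5 has made at the transition state of the hydrogen member, 48%, and that at the transition state of the hydroxy member, 52%, are about the same, and N6-C5 at the transition state of the hydrogen member, 1.76 Å, is shorter than that bond at the transition state of the hydroxy member, 1.81 Å.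

Within each member, the calculation finds that at the transition state of the hydrogen member, C3-N1 is less advanced than N1-C5, and that at the transition state of the hydroxy member, N1-C3 is less advanced than N6-C5. Also, N1-C5 and N6-C5 are about equally far along at the transition state of the hydroxy member. On the position of the saddle point, the transition state is central in both members.

What remains is the product side: the reaction energy in electronic energy at B3LYP-D3/TZVP in the gas phase (between the molecules of the two sides, each as the data set optimised it on its own) for the hydrogen member, 20.5 kcal/mol, is higher than that for the hydroxy member, 15.9 kcal/mol.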